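`CC[C@H]1CC[CH2:7][O:8]1>>CC[C@H]1CC[C-:7]=[O+:8]1.[H][H]`

Of the two hydrogen atoms on the ring methylene group next to the oxygen, does one change its charge more than any other reacting atom on the way to the transition state?

As drawn, the reactant `CC[C@H]1CC[CH2:7][O:8]1` is a saturated five-membered ring ether with an ethyl group on the other carbon next to the oxygen. C7-H7a breaks, C7-H7b breaks and H7a-H7b forms. The products are `CC[C@H]1CC[C-:7]=[O+:8]1` and `[H][H]`.

For the two product molecules, where the path ends, the product molecules lie side by side in one complex.

Reactant end of the path, transition state, product end: in that order, the named atoms' IAO charges, at B3LYP-D3(BJ)/def2-SVP, in e: O8 -0.42, -0.29, -0.23; C7 -0.03, 0.00, -0.01; H7a 0.13, 0.14, 0.01; H7b 0.11, -0.12, -0.02.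

H7b is one of the two hydrogen atoms of the methylene group, bonded to C7 in the reactant and to H7a in the hydrogen molecule; on the way to the transition state H7b has become more negative by 0.23 e: the largest such shift among the named atoms.

O8 is the ring oxygen, placed between C7 and the carbon that bears the ethyl group, and drawn with a positive formal charge in the product; on the way to the transition state O8 has become more positive by 0.13 e: the largest such shift among the named atoms.

Once more in the order reactant end of the path, transition state, product end, the bonds that change have these Wiberg orders (IAO basis, at B3LYP-D3(BJ)/def2-SVP): H7a-H7b 0.00, 0.37, 0.98; C7-H7a 0.95, 0.57, 0.02; C7-H7b 0.94, 0.47, 0.02; C7-O8 0.96, 1.27, 1.52.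

A synchronicity of 1 would mean that the bonds that form or break (H7a-H7b, C7-H7a and C7-H7b) have all gone through the same share of their change in bond order at the transition state; it is 0.91, and the bonds that only change their order are not counted in it.

The transition state has a single imaginary frequency of 972i cm-1; of the stretching of the three forming and breaking bonds in that mode H7a-H7b makes up the largest share, 40%.

Reactant end of the path, transition state, product end: in that order, the sum of the Wiberg orders of the changing bonds that end at one atom: H7b (H7a-H7b and C7-H7b): 0.94, 0.84, 1.00, the transition state's the lowest of the three.

For the departure of the hydrogen molecule from C7 the calculation gives a barrier in electronic energy above the minimum at the reactant end of the path at ωB97M-V/def2-TZVP//B3LYP-D3(BJ)/def2-SVP in the gas phase that comes to 86.8 kcal/mol.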